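How high is the barrier to this turn? I go to the drawing.

`c1cc[c:6]([C:5](=[O:2])[NH:1][c:4]2cc(ccc2C)NC(=O)Nc2cnc(Cl)cc2)[cH:3]c1`

The moving part is C5-N1, the bond from the carbonyl carbon to the amide nitrogen. What happens here is a rotation about the bond from carbon to nitrogen of an N-aryl amide. N1 carries the ring carbon C4, the hydrogen H1 and the carbonyl carbon C5. C5 holds O2 and, through C6, a benzene ring, and a methyl group sits on the ring carbon beside C4. The side of O2 is held by C4 in the starting form and by H1 in the final form. I note where the numbers come from. Behind both geometries and energies stands a neural network potential named OrbMol v2. I set down the blind forecast before I read any of them.

The forecaster took the starting form for the usual extended secondary amide, with its two rings far apart and the ortho methyl group costing little. In the final form, it reasoned, the rings were forced to face each other across the amide, and the anilide ring had to twist strongly and lose conjugation with nitrogen, though the methyl group had already paid part of that price. It allowed some face-to-edge ring attraction, yet it judged that the lost dipole arrangement and the ring crowding left the end higher. At the top of the barrier, it saw, the overlap between the nitrogen lone pair and the carbonyl had to break. That resonance already looked weakened, as the lone pair leaked into the aryl ring and the carbonyl was conjugated with the benzoyl ring. With no polar stabilisation of the ground state in the gas phase, it settled on a moderate barrier, well below that of simple alkyl amides. It also pictured the axis stretching almost to a single bond between a trigonal carbon and a pyramidal nitrogen.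

Now I open the calculation. The potential imitates ωB97M-V in def2-TZVPD. I take the energies first. Counting starts at the first minimum, in gas-phase electronic energy. The path climbs to a saddle point 14.1 kcal/mol above the start. A single initial conformer lies behind the barrier. For the barrier the forecast was 16.0 kcal/mol, 1.9 kcal/mol too high. The step ends 3.0 kcal/mol above its start. That leaves a return barrier of 11.1 kcal/mol. On end minus start the forecaster gave 3.8 kcal/mol, which is 0.8 kcal/mol too high.

Then I follow the atoms. C5-N1 passes from 1.37 Å through 1.45 Å at the top of the barrier to 1.37 Å. The forecast of 1.44 Å for the axis at the saddle point came out 0.01 Å too short. C5-O2 runs from 1.22 Å through 1.20 Å at the top of the barrier to 1.22 Å. The torsion O2-C5-N1-H1 goes from about 170° through 71° at the top of the barrier to about 5°. The dihedral angle O2-C5-N1-C4 is about 0° in the starting form, -61° at the top of the barrier and about -160° in the final form. At the top of the barrier both groups on N1 lean toward O2, one on each face of the carbonyl plane. C4-N1 turns as well on the way. In the starting form the angle sum at N1 is 360°, at the top of the barrier about 340°, in the final form 358°. A turn about C5-C6 comes with the motion. In the starting form the twist about C5-C6 (zero when flat) is about 30°, at the top of the barrier about 5°, in the final form about 35°. I mark one limit of the search. Just one of the two ways over the top was followed.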